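For the step `C/[N:1]=[N+:3](\C)[N-:2]C(=O)C(F)(F)F.CC(=O)O[CH:9]=[CH2:4]>>CC(=O)O[C@@H:9]1[N:1](C)[N:3](C)[N:2](C(=O)C(F)(F)F)[CH2:4]1`, which bonds have to be made, which others change, how far is its barrier corrected, and what margin is kept on a further step of its class? As drawn, from left to right, this step is a 1,3-dipolar cycloaddition of an azimine to an alkene.

Bonds N1-C9 and N2-C4 have to be made: N1-C9 joins one end of the azimine to the carbon that carries the acetoxy group, and N2-C4 joins the other end to the methylene end of the alkene. N1-N3 drops to a single bond. C9-C4 drops to a single bond.

The azimine `C/[N:1]=[N+:3](\C)[N-:2]C(=O)C(F)(F)F` is a chain of three nitrogens, with N3 in the middle and N1 and N2 at its ends. N1 carries a methyl group and stands double-bonded to N3. N3 carries another methyl group and the formal positive charge. N2 carries the formal negative charge and a trifluoroacetyl group, attached through its carbonyl carbon. The alkene `CC(=O)O[CH:9]=[CH2:4]` is vinyl acetate: C9 bears one hydrogen and the ester oxygen of the acetoxy group, and C4 bears two hydrogens. New in the product `CC(=O)O[C@@H:9]1[N:1](C)[N:3](C)[N:2](C(=O)C(F)(F)F)[CH2:4]1` is a five-membered ring of C9, N1, N3, N2 and C4, joined throughout by single bonds; the formal charges are gone, and each of the three nitrogens is neutral with three single bonds.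

The two barriers are taken from the separated molecules; one level serves throughout, B3LYP-D3(BJ)/def2-SVP in the gas phase, for geometries and harmonic frequencies too; in this class two molecules meet at the saddle point. The path computed for this step runs through the endo saddle point. The zero-point energy is the vibrational energy left at absolute zero; the saddle point's share less the starting point's is added to the electronic barrier. This step's barrier: 6.1 kcal/mol in electronic energy, 8.0 kcal/mol with zero-point energy; the correction is +1.9 kcal/mol. In the 198 steps counted for this class the median correction is +1.6 kcal/mol, four in five from +1.2 kcal/mol to +2.0 kcal/mol; this step's correction lies inside that range. Adding 1.6 kcal/mol to the electronic barrier of each of these steps gave the one with zero-point energy to within 0.4 kcal/mol in at least four cases in five: the margin to keep. For this step the sum is 7.7 kcal/mol, the computed barrier 8.0 kcal/mol: a gap of 0.3 kcal/mol, inside the margin. This step's electronic barrier is better taken from ωB97M-V/def2-TZVP, which on the same geometries gives 17.1 kcal/mol.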